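`C[N@@+:3](c1ccccc1)([CH2:1][C:6]#[CH:2])[O-:9]`

C2-O9 has to be made and C1-N3 has to be broken in `C[N@@+:3](c1ccccc1)([CH2:1][C:6]#[CH:2])[O-:9]>>C[N:3](c1ccccc1)[O:9][CH:2]=[C:6]=[CH2:1]`. The step drawn here, read from left to right, is a [2,3] shift of propargylamine N-oxides to O-allenyl hydroxylamines. The reactant is neutral overall but is drawn with separated charges: N3 carries a formal plus charge, and O9, bonded to it, carries a formal minus charge. N3 bears four groups: a methyl group, a phenyl group, O9 and the methylene carbon C1. The four groups all differ, so the nitrogen is a stereocentre as drawn. C1 is joined to C6, and C6 is joined by a triple bond to C2, the end of the three-carbon chain opposite C1. C2 bears one hydrogen. In the step, C2-O9 forms, and C1-N3 breaks. C2-C6 drops to a double bond, and C6-C1 rises to a double bond. The product has no formal charges and has an allene as its new unit, with C6 at the centre between two double bonds. C2 now bears O9 and one hydrogen, C1 is a terminal methylene, and N3 is a neutral nitrogen with three groups: methyl, phenyl and O9. The two barriers told here count from the reactant at its lowest located minimum; in this class one molecule passes through the saddle point; all at B3LYP-D3(BJ)/def2-SVP, geometries and harmonic frequencies too, as an ideal gas at 298.15 K and 1 atm. To reach a free energy of activation the electronic barrier is corrected for zero-point energy, for thermal enthalpy and, through minus the temperature times its change, for entropy. This step has an electronic barrier of 12.6 kcal/mol; in free energy it stands at 10.5 kcal/mol: a correction of -2.1 kcal/mol. A lone molecule gives up neither its translation nor much of its rotation on the way up, so the entropy term stays small: -0.4 kcal/mol. The class is counted over 36 steps: their median correction is -1.8 kcal/mol, and four in five of them fall between -2.1 kcal/mol and -0.8 kcal/mol; the step told here lies at the lower end of that range. With 1.8 kcal/mol taken off, the electronic barrier met the barrier in free energy within 1.0 kcal/mol in at least four of five counted steps; the same serves for a further step of the class. For this step the median correction gives 10.8 kcal/mol, the computed barrier 10.5 kcal/mol: a gap of 0.3 kcal/mol, inside the margin.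

How often such an estimate holds was counted on some computed cases of the class; for further cases it may hold less often.

On the same geometries the more reliable ωB97M-V/def2-TZVP gives this step an electronic barrier of 22.6 kcal/mol.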